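`C[Se@:2](=[O:8])[C@:9]1(c2c(F)c(F)c(F)c(F)c2F)CCC[CH2:7]1`

This discussion follows one case along one path, and it starts at the reactant end, with the structure as drawn. The reactant is built on a five-membered ring of carbon atoms. One ring carbon, C9, carries a phenyl ring with five fluorine atoms and also Se2, which bears a methyl group and the doubly bonded O8. The ring carbon next to C9 is C7, and H7 is one of its hydrogens. The reaction as drawn is `C[Se@:2](=[O:8])[C@:9]1(c2c(F)c(F)c(F)c(F)c2F)CCC[CH2:7]1>>C[Se:2][OH:8].Fc1c(F)c(F)c([C:9]2=[CH:7]CCC2)c(F)c1F`. The step drawn here, read from left to right, is a selenoxide syn elimination.

One reactant gives two products. On the left of the arrow H7 is bonded to C7; on the right it is bonded to O8, in the product where O8 links H7 to Se2. The drawing puts three bonds at stake: H7-O8 forms, H7-C7 breaks and C9-Se2 breaks. Se2-O8 drops to a single bond and C7-C9 rises to a double bond, so the carbon ring of the second product is a cyclopentene bearing the fluorinated phenyl ring. The five atoms H7, O8, Se2, C9 and C7 form the ring of the transition state.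

Throughout, unless something else is named, an energy here is an electronic energy at B3LYP-D3(BJ)/def2-SVP in the gas phase and a barrier is counted from the minimum at the reactant end of the path. Likewise, by bond order is meant the Wiberg bond order in the IAO basis, by charge the IAO charge.

The atoms to look at are H7, on C7, and O8, on Se2, and the bonds to read are H7-O8, H7-C7 and C9-Se2. As computed, 2% into the stretch of the path in which the bonds change, the electronic energy at B3LYP-D3(BJ)/def2-SVP in the gas phase stands at 1.9 kcal/mol above the minimum at the reactant end of the path; H7-O8 is 2.05 Å long (bond order 0.05), H7-C7 is 1.11 Å long (0.89), C9-Se2 is 2.25 Å long (0.66).

The path has a single stage. Where does the transition state lie? The transition state lies at 58% of the stretch of the path in which the bonds change. How high does it stand? The calculation gives a barrier of 10.8 kcal/mol at B3LYP-D3(BJ)/def2-SVP in the gas phase, in electronic energy, above the minimum at the reactant end of the path. Beside it stands a barrier of 20.2 kcal/mol at ωB97M-V/def2-TZVP//B3LYP-D3(BJ)/def2-SVP in the gas phase, in electronic energy, above the minimum at the reactant end of the path.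

How far have the forming and breaking bonds come at the transition state? At the transition state the three forming and breaking bonds stand, on average, at 43% of their change in bond order; under 40% counts as early and over 60% as late, so it is central; the per cent of the stretch measures something else, the place on the way. Do H7-C7 and H7-O8 stand level at that point? At the transition state, H7-C7 and H7-O8 are about equally far along. And do these two bonds change together or one after the other along the path? Along the path H7-C7 and H7-O8 change together. Where along the stretch do they pass the midpoint of their change? H7-C7 reaches half of its change at 60% of the stretch of the path in which the bonds change, and H7-O8 reaches half of its change at 61% of that stretch. And the bond from C9 to Se2? C9-Se2 reaches half of its change at 55% of that stretch.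

Past the transition state, attention returns to the same three bonds, H7-O8, H7-C7 and C9-Se2. On the calculated path, 96% into the stretch of the path in which the bonds change, the electronic energy at B3LYP-D3(BJ)/def2-SVP in the gas phase stands at 6.4 kcal/mol below the minimum at the reactant end of the path; H7-O8 is 0.98 Å long (bond order 0.80), H7-C7 is 1.89 Å long (0.07), C9-Se2 is 2.89 Å long (0.06). In the calculation, the path goes on beyond the point at 96% of that stretch: the energy there is still 8.4 kcal/mol above the minimum at the product end of the path. The calculation puts the step at a reaction energy of -14.8 kcal/mol at B3LYP-D3(BJ)/def2-SVP in the gas phase, in electronic energy, between the minima at the two ends of the path.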